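Start with what sits on the reacting atoms: `C[C:5](=[CH2:8])[C:6](Cl)=[CH2:4].FC[CH:2]=[O:3]>>C[C:5]1=[C:6](Cl)[CH2:4][C@H:2](CF)[O:3][CH2:8]1`. On the diene, C5 carries a methyl group and C6 carries a chlorine. The two ends of the diene, C8 and C4, are plain methylene carbons. On the aldehyde, C2 carries a fluoromethyl group and is double-bonded to O3.

The step drawn here, read from left to right, is a hetero-Diels-Alder reaction of a diene with a heterodienophile.

The drawing tells us which bonds must change. C4-C2 forms, and C8-O3 forms. C6-C5 rises to a double bond. C4-C6 drops to a single bond, C5-C8 drops to a single bond, and C2-O3 drops to a single bond. The product is a six-membered ring that holds one oxygen and one carbon-carbon double bond.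

How hard should that be? The forecaster thought the carbon-oxygen pi bond strong and polarized, and it expected a barrier above that of an all-carbon analogue. The fluoromethyl group should lower the empty orbital of the carbonyl. The methyl group should raise the filled orbital of the diene. The forecaster expected both groups to help. The chlorine was thought to withdraw and donate at once. The forecaster also expected that trading two pi bonds for two sigma bonds would release energy. It expected less release than in an all-carbon case, since the carbon-oxygen single bond gained would be weak next to the pi bond lost.

For everything below, unless the sentence names something else, read every energy as electronic energy at ωB97M-V/def2-TZVP on geometries from B3LYP-D3(BJ)/def2-SVP in the gas phase and every barrier as measured from the separated molecules. The transition state computed for this step is the exo one. The calculation arrives at a barrier of 22.8 kcal/mol above the separated molecules, in electronic energy at ωB97M-V/def2-TZVP//B3LYP-D3(BJ)/def2-SVP in the gas phase. The blind forecast of 26.0 kcal/mol for the barrier in electronic energy above the separated molecules at ωB97M-V/def2-TZVP//B3LYP-D3(BJ)/def2-SVP in the gas phase was 3.2 kcal/mol too high.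

That figure is bare electronic energy, and a chemist heating a flask deals with more than that. Zero-point energy is the vibrational energy a molecule keeps even at absolute zero. With that term included, the step shows a barrier of 24.8 kcal/mol above the separated molecules, in electronic energy with zero-point energy at ωB97M-V/def2-TZVP//B3LYP-D3(BJ)/def2-SVP in the gas phase. Enthalpy gives a barrier of 24.0 kcal/mol above the separated molecules, in enthalpy at ωB97M-V/def2-TZVP//B3LYP-D3(BJ)/def2-SVP in the gas phase. Free energy comes next, with a barrier of 37.8 kcal/mol above the separated molecules, in free energy (harmonic, 1 atm) at ωB97M-V/def2-TZVP//B3LYP-D3(BJ)/def2-SVP in the gas phase. Handling the low modes after Grimme gives a barrier of 38.0 kcal/mol above the separated molecules, in free energy (low modes after Grimme, 1 atm) at ωB97M-V/def2-TZVP//B3LYP-D3(BJ)/def2-SVP in the gas phase. Changing the standard state brings a barrier of 36.1 kcal/mol above the separated molecules, in free energy (low modes after Grimme, 1 M) at ωB97M-V/def2-TZVP//B3LYP-D3(BJ)/def2-SVP in the gas phase.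

Where does the count start? A second start gives a barrier of 25.3 kcal/mol above the complex of the two partners, in electronic energy at ωB97M-V/def2-TZVP//B3LYP-D3(BJ)/def2-SVP in the gas phase. Its free-energy counterpart is a barrier of 28.8 kcal/mol above the complex of the two partners, in free energy (low modes after Grimme, 1 atm) at ωB97M-V/def2-TZVP//B3LYP-D3(BJ)/def2-SVP in the gas phase.

Now to where the step leads. The step has a reaction energy that comes to -29.9 kcal/mol between the minima at the two ends of the path, in electronic energy at ωB97M-V/def2-TZVP//B3LYP-D3(BJ)/def2-SVP in the gas phase. It also has a reaction energy that comes to -32.4 kcal/mol between the separate, relaxed molecules of the two sides, in electronic energy at ωB97M-V/def2-TZVP//B3LYP-D3(BJ)/def2-SVP in the gas phase. The blind forecast of -20.0 kcal/mol for the reaction energy in electronic energy between the separate, relaxed molecules of the two sides at ωB97M-V/def2-TZVP//B3LYP-D3(BJ)/def2-SVP in the gas phase was 12.4 kcal/mol too high.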